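The bonds to be made and broken in `FC(F)c1cn[c:6]([N:9]=[N+:2]=[N-:8])[n:4]c1>>FC(F)c1cn[c:6]2[n:9][n:2][n:8][n:4]2c1` are few: N4-N8 forms, and no bond breaks. The reactant is a pyrimidine with an azide group on C6, the ring carbon flanked by the two ring nitrogens, and a difluoromethyl group on the ring carbon across from C6. In the azide chain, N9 is bonded to C6 and to N2, and N2 is bonded to N8, the terminal nitrogen, which has no other partner. As drawn, N2 carries a formal positive charge and N8 a formal negative charge. N4 is one of the two ring nitrogens beside C6, bonded to C6 and to a ring carbon. The two ring nitrogens are equivalent as drawn, so closure at either one gives the same product. In the product, N8 is bonded to N2 and to N4, N4 has three ring bonds, and the structure as drawn carries no formal charges. C6-N9 gains double-bond character in the same step. The new five-membered ring runs through C6, N9, N2, N8 and N4 and is fused to the six-membered ring, which makes the product a tetrazole fused to a pyrimidine. No atom is gained or lost, so reactant and product are isomers, and the difluoromethyl group stays as it is. How high is the barrier to this closure?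

No structure was relaxed in a solvent: each number there rests on single points at the gas-phase geometries and is set against the gas phase; energies are electronic, at B3LYP-D3(BJ)/def2-SVP, the barrier counted from the minimum at the reactant end of the path; 0.5 kcal/mol or less counts as about the same. For this closure the calculation arrives at a barrier of 25.1 kcal/mol in the gas phase. In acetonitrile the conductor-like model lowers the barrier by 2.0 kcal/mol and SMD lowers it by 3.0 kcal/mol. In toluene the conductor-like model lowers the barrier by 1.0 kcal/mol and SMD lowers it by 1.7 kcal/mol. Of the two solvents in the conductor-like model, acetonitrile gives the lower barrier, by 1.0 kcal/mol. The charges are IAO charges. The labelled atoms are C6, the ring carbon that bears the azide group, the three azide nitrogens N9, N2 and N8, and the ring nitrogen N4; the bonds that change at them are N4-N8, which forms, C6-N9, N2-N9 and N2-N8. Signs aside, the labelled atoms bear 0.40 e less charge at the transition state than at the reactant end of the path. Of every 100 steps computed alike whose labelled atoms bear over 0.10 e less charge, signs aside, at the transition state, acetonitrile in the conductor-like model lowers the barrier in 31, leaves it about the same in 36 and raises it in 33: this step is one of the 31 with the lower barrier; in SMD acetonitrile lowers this step's barrier.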